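`C/[C:9](=[CH:6]/[C:4](c1ccncc1)=[O:2])[O:8][SiH:3](C)C`

As drawn, C9 carries a methyl group and O8, C4 carries a pyridine ring and O2, and C6 stands between them with its one hydrogen: `C/[C:9](=[CH:6]/[C:4](c1ccncc1)=[O:2])[O:8][SiH:3](C)C>>C[C:9](/[CH:6]=[C:4](/c1ccncc1)[O:2][SiH:3](C)C)=[O:8]`. The step drawn here, read from left to right, is a 1,5-shift of a silyl group between the two oxygens of a silyl enol ether of a 1,3-dicarbonyl compound.

The left-hand molecule is the silyl enol ether. Its carbon-carbon double bond is C6-C9, and O8 on C9 links that double bond to silicon. Si3 bears, besides O8, one hydrogen and two methyl groups. At the other end of the chain of C9, C6 and C4 stands a ketone: C4 is double-bonded to O2 and joined to the pyridine ring. That ring has six atoms, one of them nitrogen, and the nitrogen lies opposite the ring carbon that links it to the chain. The two ends of the chain differ in what sits on their carbons, methyl on one and the pyridine ring on the other, so the two sides of the arrow are two different molecules, isomers of each other.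

Six bonds change in the step. O2-Si3 forms and O8-Si3 breaks. C4-C6 rises to a double bond, and C6-C9 drops to a single bond. C9-O8 rises to a double bond, and O2-C4 drops to a single bond. The chain of three carbons stays connected throughout, and the hydrogen and the two methyl groups stay on silicon. In the product the ketone stands at C9, beside its methyl group, and C4 bears the silylated oxygen O2 next to the pyridine ring.

Counted from the reactant at its lowest located minimum; in this class one molecule passes through the saddle point; all at B3LYP-D3(BJ)/def2-SVP, geometries and harmonic frequencies too, as an ideal gas at 298.15 K and 1 atm. Added here are the changes in zero-point energy and thermal enthalpy and the entropy term, which is minus the temperature times the change in entropy. This reaction's barrier: 6.5 kcal/mol in electronic energy, 8.1 kcal/mol in free energy; the correction is +1.6 kcal/mol. By itself the entropy term is +2.3 kcal/mol: on one molecule's way to the saddle point, translation and nearly all rotation stay as they were. 106 reactions of the class are counted: their median correction is +1.2 kcal/mol, and four of five run from +0.4 kcal/mol to +2.2 kcal/mol; here it lies inside that range. For a further reaction of the class: its electronic barrier plus 1.2 kcal/mol, margin 1.0 kcal/mol: enough in at least four of five counted reactions. For this reaction the sum is 7.7 kcal/mol, the computed barrier 8.1 kcal/mol: a gap of 0.4 kcal/mol, inside the margin.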